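We put the step on the board and read it from left to right: `Fc1cc(F)cc([C@@H:3]([CH:9]=[CH2:5])[S:8][C:4]#[N:1])c1>>Fc1cc(F)cc(/[CH:3]=[CH:9]/[CH2:5][N:1]=[C:4]=[S:8])c1`. We start with the bonds that have to change. N1-C5 forms, and S8-C3 breaks.

Now we read the skeleton around those labels. In the reactant, C3 carries the difluorophenyl ring, the sulfur S8 and the vinyl group made of C9 and C5. S8 is bonded to C4, and C4 is joined to N1 by a triple bond. In the product, N1 is bonded to the methylene end C5, and S8 is bonded to C4 alone.

The drawing also rewrites the bonds between those atoms. C3-C9 rises to a double bond, and C9-C5 drops to a single bond. C4-S8 rises to a double bond, while N1-C4, drawn triple on the left, is drawn double on the right.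

As drawn, from left to right, this step is a [3,3]-sigmatropic rearrangement of an allylic cyanate or thiocyanate to an isocyanate or isothiocyanate. Going round the atoms, we count N1, C4, S8, C3, C9 and C5: at the saddle point, the reacting atoms form a ring of six atoms.

The saddle point and the minima on both sides are optimised at B3LYP-D3(BJ)/def2-SVP, and every other level here is a single point on those structures. That leaves some questions for the board. How high does the saddle point stand above the reactant? How far does that figure differ at B3LYP/6-31G(d), and how far at PBE0-D3(BJ)/def2-SVP? What separates the reactant from the product at each level?

Let us fix the convention: barriers are counted from the reactant at its lowest located minimum; unless something else is named they are given in electronic energy, in the gas phase, at B3LYP-D3(BJ)/def2-SVP. We take the shifts before the barriers themselves. From B3LYP-D3(BJ)/def2-SVP to B3LYP/6-31G(d)//B3LYP-D3(BJ)/def2-SVP the barrier, counted from the reactant at its lowest located minimum, moves by 0.1 kcal/mol, which counts as about the same; both barriers are in electronic energy in the gas phase. We keep the same structures for the next shift. From B3LYP-D3(BJ)/def2-SVP to PBE0-D3(BJ)/def2-SVP//B3LYP-D3(BJ)/def2-SVP the barrier, counted from the reactant at its lowest located minimum, rises by 3.6 kcal/mol; both barriers are in electronic energy in the gas phase.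

Now we write down the barriers themselves, starting from the geometry's own level and keeping that order. One set of structures, the saddle point and the minima on both sides as optimised at B3LYP-D3(BJ)/def2-SVP, gives a barrier in electronic energy above the reactant at its lowest located minimum in the gas phase of 12.4 kcal/mol at B3LYP-D3(BJ)/def2-SVP, 12.5 kcal/mol at B3LYP/6-31G(d) and 16.0 kcal/mol at PBE0-D3(BJ)/def2-SVP.

We turn to the two ends of the arrow, taking the levels in the same order. Our list opens with a -17.6 kcal/mol reaction energy between the reactant and the product, each at its lowest located minimum, in electronic energy at B3LYP-D3(BJ)/def2-SVP in the gas phase. Beside it we write a -17.4 kcal/mol reaction energy between the reactant and the product, each at its lowest located minimum, in electronic energy at B3LYP/6-31G(d)//B3LYP-D3(BJ)/def2-SVP in the gas phase. The list closes with a -19.1 kcal/mol reaction energy between the reactant and the product, each at its lowest located minimum, in electronic energy at PBE0-D3(BJ)/def2-SVP//B3LYP-D3(BJ)/def2-SVP in the gas phase. Outside that comparison, ωB97M-V/def2-TZVP, which benchmarks usually find more accurate, gives this step a barrier of 22.8 kcal/mol and a reaction energy of -8.2 kcal/mol on the same geometries.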